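What does a methyl group on the end of the diene do to its ring closure with the aldehyde?

Let us begin with what stays the same. The partner of the diene is `CN(C)C(=O)C[CH:6]=[O:8]` in both reactions, with the aldehyde carbon C6 and its oxygen O8 at one end and the dimethylamide group at the other. The hydrogen member runs `[CH2:3]=[CH:4][CH:5]=[CH2:2].CN(C)C(=O)C[CH:6]=[O:8]>>CN(C)C(=O)C[C@@H:6]1[CH2:3][CH:4]=[CH:5][CH2:2][O:8]1`, and the methyl member runs `C/[CH:2]=[CH:5]/[CH:4]=[CH2:3].CN(C)C(=O)C[CH:6]=[O:8]>>CN(C)C(=O)C[C@@H:6]1[CH2:3][CH:4]=[CH:5][C@H:2](C)[O:8]1`. Read the two drawings side by side. In each, the four diene carbons lie in the order C3, C4, C5, C2, and two bonds form, C3-C6 and C2-O8, closing a ring of six atoms that holds O8. C6-O8 drops to a single bond, C4-C5 rises to a double bond, and C3-C4 and C5-C2 drop to single bonds. Both transition states are endo.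

One thing differs. In the methyl member, a methyl group takes the place of one hydrogen on C2. That carbon is itself an atom that gains a bond, the one to O8, while C3 at the other end of the diene carries no new group. Two questions are open. What happens to the barrier? And what happens at each new bond, with the group sitting on one end of the diene?

Take the energy now: unless the sentence names something else, read every energy as electronic energy at ωB97M-V/def2-TZVP on geometries from B3LYP-D3(BJ)/def2-SVP in the gas phase and every barrier as measured from the separated molecules. In the calculation, going from the hydrogen member to the methyl member lowers the barrier in electronic energy above the separated molecules at ωB97M-V/def2-TZVP//B3LYP-D3(BJ)/def2-SVP in the gas phase by 3.5 kcal/mol, from 25.0 kcal/mol to 21.5 kcal/mol.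

Now look inside each transition state. For this part, the charges are IAO charges and the bond orders are of Wiberg's kind, in the IAO basis, at B3LYP-D3(BJ)/def2-SVP. Where on the path do the two saddle points lie? The transition state is central in both members.

The methyl group stands on C2. The bond to ask about next is C2-O8. How long is it in each member? C2-O8 at the transition state of the hydrogen member, 2.05 Å, is shorter than that bond at the transition state of the methyl member, 2.10 Å. What charge sits on the carbon that carries the group? The charge on C2 at the transition state of the methyl member, 0.03 e, is more positive than that at the transition state of the hydrogen member, -0.13 e. At the oxygen end of this bond, the charge on O8 at the transition state of the hydrogen member, -0.45 e, is more positive than that at the transition state of the methyl member, -0.48 e.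

Now the other new bond, C3-C6, away from the group. What do its distance and the charges on C3 and C6 look like in the two members? The two members are about the same in the C3-C6 distance, the charge on C3 and the charge on C6, all at the transition state. Which of the new bonds has come further in the member that carries the group? At the transition state of the methyl member, C3-C6 is further along than C2-O8.

Where does the step end? In the calculation, the reaction energy in electronic energy between the separate, relaxed molecules of the two sides at ωB97M-V/def2-TZVP//B3LYP-D3(BJ)/def2-SVP in the gas phase for the hydrogen member, -28.2 kcal/mol, is higher than that for the methyl member, -29.8 kcal/mol.

For a second reading of the barrier, the barrier in electronic energy above the separated molecules at B3LYP-D3(BJ)/def2-SVP in the gas phase for the methyl member, 16.4 kcal/mol, is lower than that for the hydrogen member, 19.7 kcal/mol.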